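The reaction is drawn as `O=[C:7]=[C:8](Cl)Cl.COC[C:3]#[C:9]C>>COC[C:3]1=[C:9](C)[C:8](Cl)(Cl)[C:7]1=O`, and the drawing shows which groups sit on the reacting atoms. In the ketene, C7 carries the oxygen atom and is double-bonded to C8, which carries two chlorine atoms. In the alkyne, C3 carries a methoxymethyl group and C9 a methyl group. Two bonds form, C8-C9 and C7-C3. C8-C7, drawn double in the ketene, drops to a single bond. C3-C9, drawn triple in the alkyne, stands double in the product. The product as drawn holds a four-membered ring.

As drawn, from left to right, this step is a [2+2] cycloaddition of a ketene with an alkyne to a cyclobutenone.

This step passes over a saddle point, and its barrier can be quoted as several numbers, each of them correct for what it counts. How high is that saddle point? From which starting point is its height counted? How far does the number move when the geometries stay the same and the energy alone is taken at other levels?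

What follows is electronic energy at ωB97M-V/def2-TZVP on geometries from B3LYP-D3(BJ)/def2-SVP in the gas phase, with each barrier counted from the separated molecules, wherever nothing else is named. For this saddle point the calculation gives a barrier that comes to 11.7 kcal/mol in electronic energy above the separated molecules at ωB97M-V/def2-TZVP//B3LYP-D3(BJ)/def2-SVP in the gas phase.

The separated molecules are one possible zero. The path also has a minimum at its reactant end, the complex of the two partners, and that minimum is a starting point of its own. The same saddle point then carries a barrier that comes to 16.3 kcal/mol in electronic energy above the complex of the two partners at ωB97M-V/def2-TZVP//B3LYP-D3(BJ)/def2-SVP in the gas phase. The two zeros can also be set against each other where the geometries were optimised. There the saddle point has a barrier that comes to 5.7 kcal/mol in electronic energy above the separated molecules at B3LYP-D3(BJ)/def2-SVP in the gas phase. Counted from the complex of the two partners the barrier in electronic energy at B3LYP-D3(BJ)/def2-SVP in the gas phase is 7.5 kcal/mol higher than counted from the separated molecules. The depth of the complex is no sharp number here: in a double-zeta basis close partners borrow each other's basis functions, and that lowers both the complex and the transition state by a few kcal/mol against the separated molecules.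

Now the geometries stay fixed and the energy method changes. Side by side, the barrier in electronic energy above the separated molecules in the gas phase, always with the saddle point and the minima on both sides as optimised at B3LYP-D3(BJ)/def2-SVP, comes to 5.7 kcal/mol at B3LYP-D3(BJ)/def2-SVP, 11.7 kcal/mol at B3LYP/6-31G(d), 12.1 kcal/mol at M06-2X/def2-TZVP, 3.2 kcal/mol at PBE0-D3(BJ)/def2-SVP and 11.7 kcal/mol at ωB97M-V/def2-TZVP. Each of these can also be read as a shift against the level of the geometries. For the first of them, in electronic energy in the gas phase, the change from B3LYP-D3(BJ)/def2-SVP to B3LYP/6-31G(d)//B3LYP-D3(BJ)/def2-SVP raises the barrier, counted from the separated molecules, by 6.0 kcal/mol. For the next, in electronic energy in the gas phase, the change from B3LYP-D3(BJ)/def2-SVP to M06-2X/def2-TZVP//B3LYP-D3(BJ)/def2-SVP raises the barrier, counted from the separated molecules, by 6.4 kcal/mol. For the third, in electronic energy in the gas phase, the change from B3LYP-D3(BJ)/def2-SVP to PBE0-D3(BJ)/def2-SVP//B3LYP-D3(BJ)/def2-SVP lowers the barrier, counted from the separated molecules, by 2.5 kcal/mol.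

Beyond the saddle point the path ends at the ring, `COCC1=C(C)C(Cl)(Cl)C1=O`. The step has a reaction energy that comes to -54.3 kcal/mol in electronic energy between the minima at the two ends of the path at B3LYP-D3(BJ)/def2-SVP in the gas phase. The step shows a reaction energy that comes to -54.4 kcal/mol in electronic energy between the minima at the two ends of the path at ωB97M-V/def2-TZVP//B3LYP-D3(BJ)/def2-SVP in the gas phase.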